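In `CC/[C:4](=[CH:8]/[N-:2][N+:7]#[C:10]C)[CH3:6]>>CC[C:4](/[CH:8]=[N:2]\[N:7]=[CH:10]\C)=[CH2:6]`, the bond to be made is H6-C10 and the bond to be broken is H6-C6. As drawn, from left to right, this step is a [1,6] shift of hydrogen from a methyl group, cis to the dipole on the far carbon of the vinyl group, to the nitrile carbon of an N-vinyl nitrile imine, giving an azine. This shift is one of two rival steps of this nitrile imine, and this calculation does not show it to beat the other, ring closure to a 4H-pyrazole. The reactant `C[C:10]#[N+:7][N-:2]/[CH:8]=[C:4](\[CH3:6])CC` carries formal charges on its two adjacent nitrogens: positive on N7, negative on N2. N7 is triply bonded to C10, which bears a methyl group. N2 holds the vinyl group through C8, a carbon with one hydrogen, double-bonded to C4. C4 bears an ethyl group and the methyl carbon C6, the source of H6. The azine `[CH2:6]=[C:4](/[CH:8]=[N:2]\[N:7]=[CH:10]\C)CC` is neutral. C6 is a methylene end there: C6-C4 rises to a double bond, and C4-C8 drops to a single bond. C8-N2 rises to a double bond. N7-C10 is a double bond, and C10 bears the former H6 beside its methyl group. The zero of every barrier is the reactant at its lowest located minimum; a solvent model enters by single points alone, on the geometries optimised in the gas phase; all barriers rest on electronic energies from B3LYP-D3(BJ)/def2-SVP. From the gas phase to a conductor-like polarizable continuum model of acetonitrile this step's barrier goes from 25.1 kcal/mol to 24.4 kcal/mol, a shift of -0.7 kcal/mol with the change of medium. Taking the 99 counted steps of the class together, the shifts centre on a median of -0.7 kcal/mol, with eight of ten inside -1.1 kcal/mol to -0.3 kcal/mol; this step belongs to those counted and lies within that span. Turning to a further step of this class, take 0.7 kcal/mol off the value in the gas phase, and the result estimates that step's barrier in the conductor-like model of acetonitrile; the margin that goes with the estimate is 0.4 kcal/mol (so far does the span reach from its median); what the margin covers is the shift's spread among the counted steps, not a model's error; at 0.4 kcal/mol the margin is over half of the median's 0.7 kcal/mol: the rule says which way the barrier shifts rather than how far. Put to this step, the rule gives 25.1 kcal/mol less 0.7 kcal/mol, or 24.4 kcal/mol: to the tenth the barrier computed in the conductor-like model of acetonitrile; had nothing been taken off, 0.7 kcal/mol would lie between the two.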